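In `C[c:4]1[cH:1][cH:2]c(=O)o[cH:8]1.C1CC1[C:6]#[CH:7]>>C[C:4]1=[CH:1][C@@H:2]2C(=O)O[C@H:8]1[C:6](C1CC1)=[CH:7]2`, what happens to the bonds C2-C7, C8-C6, C2-C1, C1-C4, C4-C8 and C7-C6, and what sits at the atoms that carry them?

The step drawn here, read from left to right, is a Diels-Alder reaction of a 2-pyrone with an alkyne.

Two bonds have to be made, C2-C7 and C8-C6, and no bond breaks outright. Four further bonds change their order. The pyrone is a six-membered ring of five carbons and one oxygen, with a carbonyl group on one of the ring carbons. As drawn, C2-C1 and C4-C8 are its two double bonds and C1-C4 is the single bond joining them, so the diene runs C2, C1, C4, C8, with C2 and C8 at its ends. C2 bears one hydrogen and is bonded to the carbonyl carbon. C8 bears one hydrogen and is bonded to the ring oxygen. C1 bears one hydrogen, and C4 bears the methyl group. The alkyne has its triple bond at C7-C6. C7 is the terminal carbon and bears one hydrogen, while C6 bears the cyclopropyl group, a three-membered ring. C7 is the carbon that bonds to C2, and C6 is the carbon that bonds to C8. C2-C1 drops to a single bond, C4-C8 drops to a single bond, and C1-C4 rises to a double bond. C7-C6 drops to a double bond.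

New in the product is a six-membered ring of carbon atoms alone. C2 and C8 are now its bridgeheads, each bonded to four atoms: C2 to hydrogen, C1, C7 and the carbonyl carbon, C8 to hydrogen, C4, C6 and the ring oxygen.

Counted from the separated molecules; in this class two molecules meet at the saddle point; all at B3LYP-D3(BJ)/def2-SVP in the gas phase, the geometries and harmonic frequencies too. Added here is the change in zero-point energy, the energy that a molecule's vibrations keep even at absolute zero. In electronic energy 19.7 kcal/mol, with zero-point energy 20.4 kcal/mol: this reaction's correction comes to +0.7 kcal/mol. In the 157 reactions counted for this class the median correction is +0.7 kcal/mol, four in five from +0.5 kcal/mol to +1.0 kcal/mol. Adding 0.7 kcal/mol to the electronic barrier of each of these reactions gave the one with zero-point energy to within 0.3 kcal/mol in at least four cases in five: the margin to keep. Here: 20.4 kcal/mol by the sum, 20.4 kcal/mol by the calculation: 0.0 kcal/mol apart, inside the margin.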